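In `C=C[CH2:4][CH2:3][O:8][C:7](SC)=[S:5]>>C=C[CH:4]=[CH2:3].CS[C:7](=[O:8])[SH:5]`, C4 carries a vinyl group and two hydrogens, H4 among them, and its neighbour C3 carries two hydrogens and the oxygen O8. The step drawn here, read from left to right, is a Chugaev elimination. The reactant `C=C[CH2:4][CH2:3][O:8][C:7](=[S:5])SC` is an open chain of four carbons, with a carbon-carbon double bond at one end and O8 at the other. Beyond O8 stands C7, which holds O8 by a single bond, the sulfur S5 by a double bond and a methylthio group by a single bond. S5 is terminal and bears no other atom. The vinyl group on C4 and the methylthio group on C7 are the substituents next to the reacting atoms, and each stays where it is drawn: neither group has a bond on the list of changes. One bond forms, H4-S5. Two bonds break, H4-C4 and C3-O8. Three further bonds change order: C4-C3 rises to a double bond, O8-C7 rises to a double bond, and C7-S5 drops to a single bond. At the saddle point, the reacting atoms H4, C4, C3, O8, C7 and S5 form a ring of six atoms. One molecule of reactant gives two molecules of product. The first is `C=C[CH:4]=[CH2:3]`, a diene with two carbon-carbon double bonds joined by a single bond, in which C3 keeps two hydrogens and C4 keeps one. The second is `CS[C:7](=[O:8])[SH:5]`, in which C7 bears a carbonyl oxygen, the methylthio group and a sulfur that now holds H4. B3LYP-D3(BJ)/def2-SVP, gas phase, for energies, geometries and harmonic frequencies alike; in this class one molecule passes through the saddle point, and both barriers count from the reactant at its lowest located minimum. Added here is the change in zero-point energy, the energy that a molecule's vibrations keep even at absolute zero. In electronic energy 38.3 kcal/mol, with zero-point energy 33.5 kcal/mol: this reaction's correction comes to -4.8 kcal/mol. Over 109 counted reactions of the class: a median of -4.5 kcal/mol, -5.2 kcal/mol to -3.6 kcal/mol for four in five. A margin of 0.9 kcal/mol around the electronic barrier less 4.5 kcal/mol took in at least four in five of these reactions: keep it for a further reaction. 38.3 kcal/mol less 4.5 kcal/mol leaves 33.8 kcal/mol; computed: 33.5 kcal/mol; the gap, 0.3 kcal/mol, lies inside the margin.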